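What would you think on seeing these two structures side by side? The forecaster thought of a ring that gets smaller. Take a moment to read the drawing yourself. The reactant is `C[C@H:1]1O[O:9][C:6]1(N)N`, a ring of four atoms made of two carbons and two oxygens. C1 carries a methyl group and H1, and C6 carries two amino groups. The product is `C[C:1]1([CH:6](N)N)O[O:9]1`. Here C1 sits in a ring of three atoms with both oxygens, and C6 stands outside that ring with its two amino groups and the former H1. Which bonds must change? C6-O9 breaks and C1-O9 forms, while C1-H1 breaks and C6-H1 forms. C1, H1, C6 and O9 are the four reacting atoms.

Now the reasoning from the structures alone. The forecaster reasoned that the two amino groups on C6 should take up the positive character that would develop there as O9 departs. It reasoned that this should ease the cleavage and should make C6 ready to receive H1. The forecaster pictured the oxygen departing to a long distance and the hydrogen leaving C1 with a clearly stretched bond. It thought that the smaller ring would cost energy, so the saddle point should sit late and should look like the product. The forecaster concluded that such a saddle point should mean a high barrier, and it judged that the amino groups would keep that barrier from being prohibitive.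

So much for the view from the drawing. Where do the atoms stand in the optimised structures? Begin with the hydrogen. The starting minimum has a C1-H1 distance of 1.10 Å at the reactant end of the path, and the saddle point has a C1-H1 distance of 1.47 Å at the transition state. On this length, the forecast of 1.35 Å for C1-H1 is 0.12 Å shorter than the calculated value and counts as a hit. The same hydrogen is on its way to C6, and the calculation finds a C6-H1 distance of 1.54 Å, on the way to a C6-H1 distance of 1.11 Å at the product end of the path.

And the oxygen? The carbon-oxygen bond that opens starts with a C6-O9 distance of 1.49 Å at the reactant end of the path and reaches a C6-O9 distance of 2.66 Å at the transition state. The forecast of 2.10 Å for C6-O9 is 0.56 Å shorter than the calculated value. On the other side of O9, the new contact shows a C1-O9 distance of 1.83 Å, against a C1-O9 distance of 1.39 Å at the product end of the path.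

Lengths tell you where atoms are; how far has each bond changed? A word on definitions comes with that question: the charges are IAO charges and the bond orders are of Wiberg's kind, in the IAO basis, at B3LYP-D3(BJ)/def2-SVP. For the bond that opens, C6-O9 has covered 99% of the way to its product bond order at the transition state. For the hydrogen's old bond, C1-H1 has covered 59% of the way to its product bond order. For the two new bonds, C6-H1 has covered 38% of the way to its product bond order, and C1-O9 has covered 36% of the way to its product bond order. Over the whole set, on average the four forming and breaking bonds stand at 58% of their change in bond order. That brings you to the place of the saddle point on the path: the blind forecast that the transition state would be late does not hold: this is a central transition state.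

You can follow the charges as well. O9 goes from -0.30 e on O9 at the reactant end of the path to -0.48 e on O9 at the transition state. H1 carries 0.12 e on H1 at the reactant end of the path and then 0.00 e on H1 at the transition state.

How high is the climb? You need the convention before the energy: unless something else is named, an energy here is an electronic energy at ωB97M-V/def2-TZVP on geometries from B3LYP-D3(BJ)/def2-SVP in the gas phase, and a barrier is counted from the minimum at the reactant end of the path. The two minima are linked by a reaction energy in electronic energy between the minima at the two ends of the path at ωB97M-V/def2-TZVP//B3LYP-D3(BJ)/def2-SVP in the gas phase that comes to 3.5 kcal/mol. Between them the computed path passes over a barrier in electronic energy above the minimum at the reactant end of the path at ωB97M-V/def2-TZVP//B3LYP-D3(BJ)/def2-SVP in the gas phase that comes to 64.1 kcal/mol. As to that height, the blind forecast of 42.0 kcal/mol for the barrier in electronic energy above the minimum at the reactant end of the path at ωB97M-V/def2-TZVP//B3LYP-D3(BJ)/def2-SVP in the gas phase lies 22.1 kcal/mol under the calculated value.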